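`C[c:3]1[n:1][c:7](N)[c:2](O)[n:9]1C`

Two bonds carry the change in connectivity: C7-C3 forms and N9-C3 breaks. The labelled reaction is `C[c:3]1[n:1][c:7](N)[c:2](O)[n:9]1C>>C[C:3]1=[N:1][C:7]1(N)/[C:2](O)=[N:9]/C`.

What does that do to the rings? In the reactant `C[c:3]1[n:1][c:7](N)[c:2](O)[n:9]1C` the atoms C3, N1, C7, C2 and N9 make up a five-membered ring. C3 is bonded to both nitrogens of that ring, N1 and N9, and it bears a methyl group. C7 bears the amino group, C2 the hydroxyl group, N9 a second methyl group. Once C3 is cut from N9 and joined to C7, the atoms C3, N1 and C7 close a three-membered ring, and the five-membered ring is gone.

What is left outside the small ring? In the product `C/[N:9]=[C:2](\O)[C:7]1(N)[N:1]=[C:3]1C` the atom C7 holds four single bonds: to C3, to N1, to the amino nitrogen and to C2. C2 keeps its hydroxyl group and is drawn with a double bond to N9, which keeps its methyl group. Inside the small ring the double bond is drawn between C3 and N1.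

How high is the saddle point between these two minima, and how does the number depend on the level that evaluates it? A convention is needed before any energy appears: the level is B3LYP-D3(BJ)/def2-SVP in the gas phase and the energies are given in electronic energy, unless something else is named; a barrier is counted from the minimum at the reactant end of the path. The saddle point and the minima on both sides were optimised at that level, and every other level is a single point on those geometries.

What happens when the dispersion term is left out and the basis set is kept? By the computed energies, in electronic energy in the gas phase, the change from B3LYP-D3(BJ)/def2-SVP to B3LYP/def2-SVP//B3LYP-D3(BJ)/def2-SVP moves the barrier, counted from the minimum at the reactant end of the path, by 0.4 kcal/mol, which counts as about the same.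

What does the third level, with another functional and another basis set, do to the same quantity? Here, in electronic energy in the gas phase, the change from B3LYP-D3(BJ)/def2-SVP to M06-2X/def2-TZVP//B3LYP-D3(BJ)/def2-SVP raises the barrier, counted from the minimum at the reactant end of the path, by 1.8 kcal/mol.

Which barriers stand behind these shifts? For this ring contraction, the barrier in electronic energy above the minimum at the reactant end of the path in the gas phase, always with the saddle point and the minima on both sides as optimised at B3LYP-D3(BJ)/def2-SVP, comes to 92.5 kcal/mol at B3LYP-D3(BJ)/def2-SVP, 92.2 kcal/mol at B3LYP/def2-SVP and 94.4 kcal/mol at M06-2X/def2-TZVP.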